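Which bonds change when the two ketenes in `C[CH:4]=[C:3]=O.CC(Cl)=[C:8]=[O:7]>>C/C(Cl)=[C:8]1\[C@@H:4](C)[C:3](=O)[O:7]1` combine, and how high is the barrier of this step in each setting computed?

Two bonds have to be made: C4-C8 forms and C3-O7 forms. Two further bonds stay in place with a changed order: C4-C3 drops to a single bond and C8-O7 drops to a single bond. Nothing leaves either molecule, and every atom of both ketenes ends up in the product.

Now the partners as drawn. In methylketene, C4 carries a methyl group and a hydrogen and is double-bonded to C3, and C3 is double-bonded to its own oxygen. In the second ketene, C8 is double-bonded to O7 on one side and, on the other, to a carbon that bears chlorine and a methyl group. Methylketene thus takes part through its carbon-carbon double bond, and the second ketene through its carbon-oxygen double bond.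

The product as drawn holds a four-membered ring. Going round it, C8 is joined to C4, C4 to C3, C3 to O7, and O7 back to C8. C3 keeps the double bond to its own oxygen and is the carbonyl carbon of the lactone. The bond from C8 to the carbon bearing chlorine is double on both sides of the arrow, and it now stands outside the ring. C4 still carries its methyl group and its hydrogen, and the product is drawn as one stereoisomer. The step therefore joins the two molecules at two places, by one carbon-carbon link and one carbon-oxygen link.

How high is the saddle point on the way from the two ketenes to this lactone?

No structure was relaxed in a solvent: each number there rests on single points at the gas-phase geometries and is set against the gas phase; energies are electronic, at B3LYP-D3(BJ)/def2-SVP, the barrier counted from the complex of the two partners; 0.5 kcal/mol or less counts as about the same. The calculation gives a barrier of 18.4 kcal/mol in the gas phase for this step. In the conductor-like model acetonitrile lowers the barrier by 9.6 kcal/mol and toluene lowers it by 4.9 kcal/mol. In SMD acetonitrile lowers the barrier by 9.3 kcal/mol and toluene lowers it by 4.1 kcal/mol. For toluene SMD leaves the barrier 0.8 kcal/mol above the conductor-like model's, the larger of the two gaps between the models. The charges are IAO charges. The labelled atoms are C4 and C3 of methylketene and C8 and O7 of the second ketene, and at them C4-C8 forms, C3-O7 forms, C4-C3 drops to a single bond and C8-O7 drops to a single bond. Signs aside, the labelled atoms bear about as much charge at the transition state as at the reactant end of the path. Of every 100 steps computed alike whose labelled atoms bear about as much charge, signs aside, at the transition state, acetonitrile in the conductor-like model lowers the barrier in 51, leaves it about the same in 33 and raises it in 16: this step is one of the 51 with the lower barrier; in SMD acetonitrile lowers this step's barrier.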